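How high is the barrier when an aryl ring has to swing through the plane of its neighbour? We put `Fc1c[c:6](F)[c:8](-[c:3]2[c:2](Cl)nc3ncnn3[c:5]2[NH:4]c2ccccc2)[c:7]([F:1])c1`, molecule A, on the board, and beside it `Cc1o[n:10][c:13](-[c:12]2[c:9](Cl)ccc[c:14]2[F:11])[c:15]1NC(=O)OCc1c(F)cccc1Cl`, molecule B. The origin of both energies and geometries is the neural network potential OrbMol v2. We begin by circling the moving bond in each drawing, C8-C3 in molecule A and C12-C13 in molecule B. The step, each time, is a biaryl-type turn through the plane. We see the same pairing at both bonds: a benzene ring carrying halogens, joined to a heteroaromatic ring that contains nitrogen. The partners part ways once we read outward. In molecule A, C8 sits in a benzene ring with a further fluorine across the ring from it, and C3 sits in a pyrimidine ring fused to a triazole. The nitrogen on C5 carries a phenyl group and the hydrogen H4. In molecule B, C12 sits in a benzene ring with no other substituent, and C13 sits in an isoxazole whose ring oxygen lies between N10 and the carbon bearing a methyl group. The nitrogen on C15 opens a carbamate, and that chain runs out to a benzyl group with its own chlorine and fluorine. The molecules differ in more than the groups next to the axis.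

We now walk round the axis of molecule A atom by atom. Around C8-C3 of molecule A, C6 bears a fluorine, C7 bears a fluorine, C5 bears a nitrogen substituent and C2 bears a chlorine. Which atoms pass each other on the way through? In the flat form of molecule A C7 lines up with C5, and C6 with C2. We sketch the dihedral along the path, reading it in the form it leaves, at the transition state, and in the form it reaches. The twist about C8-C3 of molecule A moves from about 70° through 8° at the transition state to about 70°. What meets what on the edge carrying the amine hydrogen? On the edge where C7 of molecule A faces C5, the closest contact at the saddle point is F1···H4 at 2.03 Å.

Molecule B gets the same walk. Of the four atoms beside the axis of molecule B, C15 bears a nitrogen substituent, N10 is bare, C14 bears a fluorine and C9 bears a chlorine. We draw the arrows for the passage. Going through the plane brings C14 of molecule B past N10 and C9 past C15. The same dihedral goes on the board beside the first. The twist about C12-C13 of molecule B moves from about 65° through 2° at the saddle point to about 65°. What does the ring nitrogen meet? On the edge where C14 of molecule B faces N10, the closest contact at the saddle point is F11···N10 at 2.44 Å.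

Now we turn to the energy column. The scale is gas-phase electronic energy, from the starting form. The calculation finds a saddle point 36.7 kcal/mol above the start for molecule A and a saddle point 14.1 kcal/mol above the start for molecule B. One starting conformer of each molecule was followed. At the far end of each path we read the last form against the first. The end of molecule A lies at 0.1 kcal/mol against the start, which counts as level. The end minus the start of molecule B is 0.7 kcal/mol, too little to call one the lower. We add a note on the method at the foot of the board. The potential imitates ωB97M-V with def2-TZVPD. We label the top of each curve on the board. One way over the top was computed per molecule, and more may exist. Which molecule faces the taller climb? Molecule A has the higher barrier, 22.6 kcal/mol above that of molecule B.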